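I start at the reactant end of the path, with every bond as drawn. The reaction is `FC(F)(F)[C:7]1=[CH:8][C@@H:5](C2CC2)[O:4]1>>FC(F)(F)[C:7](/[CH:8]=[CH:5]/C1CC1)=[O:4]`. As drawn, from left to right, this step is a four-electron ring opening of a 2H-oxete.

I read the left side now. The reactant has one four-membered ring, and its atoms run O4, C5, C8, C7 and back to O4. C7 and C8 share the ring's double bond. C7 carries the trifluoromethyl group. C8 carries a hydrogen. C5 carries a hydrogen and the cyclopropyl group. O4 is bonded to C5 and C7.

Now the right side. The four-membered ring is gone. O4 is a ketone oxygen on C7, and C7 still carries the trifluoromethyl group. The cyclopropyl group stays whole on C5.

I can list the changes from the drawing. O4-C5 breaks. O4-C7 rises to a double bond. C8-C5 rises to a double bond. C7-C8 drops to a single bond. That is my map of the step, and I commit to it.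

Next I fix my terms. The level is B3LYP-D3(BJ)/def2-SVP in the gas phase and the energies are given in electronic energy, unless something else is named; a barrier is counted from the minimum at the reactant end of the path. For the bonds, the charges are IAO charges and the bond orders are of Wiberg's kind, in the IAO basis. The path has a single stage.

I walk along that path from here. Where does the transition state lie? 54% of the stretch of the path in which the bonds change lies before the transition state. How far has the bond change come there? Judged by how far the bond change has come at the transition state, 50% (under 40% early, over 60% late), the transition state is central; the per cent of the stretch says where it lies on the way, which is another measure.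

My attention stays on the breaking bond. What is left of O4-C5 around the transition state? 52% into the stretch of the path in which the bonds change, the electronic energy at B3LYP-D3(BJ)/def2-SVP in the gas phase stands at 17.5 kcal/mol above the minimum at the reactant end of the path; O4-C5 is 1.97 Å long (bond order 0.50). At what point on the path does O4-C5 reach the midpoint of its change? O4-C5 has made half of its change by 54% of the stretch of the path in which the bonds change.

I want the height of this pass as one number. How high is the barrier? The calculation gives a barrier above the minimum at the reactant end of the path, in electronic energy at B3LYP-D3(BJ)/def2-SVP in the gas phase that comes to 17.5 kcal/mol. Right beside it I place a barrier above the minimum at the reactant end of the path, in electronic energy at ωB97M-V/def2-TZVP//B3LYP-D3(BJ)/def2-SVP in the gas phase that comes to 20.4 kcal/mol.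

I step past the transition state now. The atoms to watch are still O4 and C5. 78% into the stretch of the path in which the bonds change, the electronic energy at B3LYP-D3(BJ)/def2-SVP in the gas phase stands at 13.1 kcal/mol above the minimum at the reactant end of the path; O4-C5 is 2.16 Å long (bond order 0.23). The point at 78% of that stretch is not the path's end: its energy stands 44.0 kcal/mol above the minimum at the product end of the path. For the whole step I write down a reaction energy between the minima at the two ends of the path, in electronic energy at B3LYP-D3(BJ)/def2-SVP in the gas phase that comes to -30.9 kcal/mol.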